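Start with the groups in `CS/[CH:4]=[CH:8]/[CH:5]=[CH2:3].CCC[CH:2]=[O:9]>>CCC[C@H:2]1[CH2:3][CH:5]=[CH:8][C@H:4](SC)[O:9]1`. C4 carries the methylthio group, C3 is a methylene end, and C5 and C8 link those two. C2 carries the propyl chain, and O9 is the carbonyl oxygen on C2.

The step drawn here, read from left to right, is a hetero-Diels-Alder reaction of a diene with a heterodienophile.

What can you read from the drawing? C3-C2 forms and C4-O9 forms. C2-O9 drops to a single bond, C3-C5 drops to a single bond, C8-C4 drops to a single bond, and C5-C8 rises to a double bond. At the transition state the reacting atoms form a ring of six atoms, and this is the exo path, with propyl as the reference group.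

What should you expect from the structures alone? The forecaster reasoned that the methylthio group on C4 would raise the occupied frontier orbital of the diene. The forecaster judged that the plain aldehyde would be a weak partner with no activating group. The barrier should lie below that of an unactivated all-carbon cycloaddition. The forecaster reasoned that two new single bonds would replace a carbon-carbon pi bond and a carbon-oxygen pi bond. The forecaster argued that the strong carbon-oxygen pi bond would make the step less exothermic than an all-carbon one. The product should still be favoured.

How high is the barrier, then? For a start, energies are given in electronic energy at ωB97M-V/def2-TZVP//B3LYP-D3(BJ)/def2-SVP in the gas phase and a barrier is counted from the separated molecules, unless something else is named. The calculation gives a barrier that comes to 23.5 kcal/mol above the separated molecules, in electronic energy at ωB97M-V/def2-TZVP//B3LYP-D3(BJ)/def2-SVP in the gas phase. As to this climb, the blind forecast of 24.0 kcal/mol for the barrier in electronic energy above the separated molecules at ωB97M-V/def2-TZVP//B3LYP-D3(BJ)/def2-SVP in the gas phase proved 0.5 kcal/mol too high, which counts as a hit.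

But is that the only number you may quote? Take the zero-point energy next, and you get a barrier that comes to 25.9 kcal/mol above the separated molecules, in electronic energy with zero-point energy at ωB97M-V/def2-TZVP//B3LYP-D3(BJ)/def2-SVP in the gas phase. Enthalpy brings a barrier that comes to 24.7 kcal/mol above the separated molecules, in enthalpy at ωB97M-V/def2-TZVP//B3LYP-D3(BJ)/def2-SVP in the gas phase. Free energy comes next, with a barrier that comes to 39.6 kcal/mol above the separated molecules, in free energy (harmonic, 1 atm) at ωB97M-V/def2-TZVP//B3LYP-D3(BJ)/def2-SVP in the gas phase. Change the treatment of the low modes, and you read a barrier that comes to 40.2 kcal/mol above the separated molecules, in free energy (low modes after Grimme, 1 atm) at ωB97M-V/def2-TZVP//B3LYP-D3(BJ)/def2-SVP in the gas phase.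

What is a standard state? It is the fixed concentration to which every dissolved molecule is referred when its free energy is quoted. With that reference, the harmonic treatment gives a barrier that comes to 37.7 kcal/mol above the separated molecules, in free energy (harmonic, 1 M) at ωB97M-V/def2-TZVP//B3LYP-D3(BJ)/def2-SVP in the gas phase. The low modes after Grimme give a barrier that comes to 38.3 kcal/mol above the separated molecules, in free energy (low modes after Grimme, 1 M) at ωB97M-V/def2-TZVP//B3LYP-D3(BJ)/def2-SVP in the gas phase.

Now keep the geometries and change the method: with the saddle point and the minima on both sides kept as optimised at B3LYP-D3(BJ)/def2-SVP, the barrier in electronic energy above the separated molecules in the gas phase comes to 18.5 kcal/mol at B3LYP-D3(BJ)/def2-SVP, 26.1 kcal/mol at B3LYP/6-31G(d), 16.8 kcal/mol at PBE0-D3(BJ)/def2-SVP, 24.9 kcal/mol at ωB97X-D/def2-TZVP and 23.5 kcal/mol at ωB97M-V/def2-TZVP. Seen as a shift, from B3LYP-D3(BJ)/def2-SVP to B3LYP/6-31G(d)//B3LYP-D3(BJ)/def2-SVP the barrier, counted from the separated molecules, rises by 7.6 kcal/mol; both barriers are in electronic energy in the gas phase. In the same way, from B3LYP-D3(BJ)/def2-SVP to PBE0-D3(BJ)/def2-SVP//B3LYP-D3(BJ)/def2-SVP the barrier, counted from the separated molecules, falls by 1.7 kcal/mol; both barriers are in electronic energy in the gas phase. Likewise, from B3LYP-D3(BJ)/def2-SVP to ωB97X-D/def2-TZVP//B3LYP-D3(BJ)/def2-SVP the barrier, counted from the separated molecules, rises by 6.4 kcal/mol; both barriers are in electronic energy in the gas phase.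

And a continuum solvent? The barrier, counted from the separated molecules, rises by 1.4 kcal/mol on the way from the gas phase into a conductor-like polarizable continuum model of acetonitrile, at B3LYP-D3(BJ)/def2-SVP, in electronic energy. Next, the barrier, counted from the separated molecules, rises by 1.3 kcal/mol on the way from the gas phase into the SMD (solvation model based on density) continuum model of acetonitrile, at B3LYP-D3(BJ)/def2-SVP, in electronic energy. Then the barrier, counted from the separated molecules, moves by 0.8 kcal/mol on the way from the gas phase into a conductor-like polarizable continuum model of toluene, at B3LYP-D3(BJ)/def2-SVP, in electronic energy: the two values count as about the same. Last, the barrier, counted from the separated molecules, moves by 0.9 kcal/mol on the way from the gas phase into the SMD (solvation model based on density) continuum model of toluene, at B3LYP-D3(BJ)/def2-SVP, in electronic energy: the two values count as about the same.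

Where does the step lead? The step has a -22.1 kcal/mol reaction energy between the minima at the two ends of the path, in electronic energy at ωB97M-V/def2-TZVP//B3LYP-D3(BJ)/def2-SVP in the gas phase. It also shows a -20.0 kcal/mol reaction energy between the minima at the two ends of the path, in electronic energy at B3LYP-D3(BJ)/def2-SVP in the gas phase. The calculation adds a -29.7 kcal/mol reaction energy between the separate, relaxed molecules of the two sides, in electronic energy at ωB97M-V/def2-TZVP//B3LYP-D3(BJ)/def2-SVP in the gas phase. The blind forecast of -18.0 kcal/mol for the reaction energy in electronic energy between the separate, relaxed molecules of the two sides at ωB97M-V/def2-TZVP//B3LYP-D3(BJ)/def2-SVP in the gas phase proved 11.7 kcal/mol too high.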